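The propanoyl member: `CCC(=O)c1cccc[c:6]1[O:8]/[C:2](C)=[N:7]/C>>CCC(=O)c1cccc[c:6]1[N:7](C)[C:2](C)=[O:8]`

The 3-furyl member: `C/[N:7]=[C:2](\C)[O:8][c:6]1ccccc1-c1ccoc1>>C[N:7]([C:2](C)=[O:8])[c:6]1ccccc1-c1ccoc1`

Taken from left to right as drawn, each of the two reactions is a Chapman rearrangement.

The single change between the two structures is one group on the benzene ring: the propanoyl member carries a propanoyl group where the 3-furyl member carries a 3-furyl group. The propanoyl group is a ketone whose carbonyl carbon is joined to the benzene ring and bears an ethyl chain. The 3-furyl group is a furan ring, five atoms with one oxygen among them, joined to the benzene ring by a carbon that is not bonded to that oxygen.

On the left-hand side of each reaction stands an imidate: ring carbon C6 holds O8, O8 holds C2, and C2 bears a methyl group and a double bond to N7, which has a methyl group of its own. On the right-hand side stands an amide: N7 is bonded to the ring at C6, and C2 bears a double bond to O8.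

The right-hand side has C6-N7, a bond absent on the left-hand side, and C6-O8 is gone. O8-C2 rises to a double bond, and C2-N7 drops to a single bond.

The changed group sits on none of these atoms. It stands on the ring carbon next to C6, beside the oxygen-bearing carbon on the left-hand side and beside the nitrogen-bearing carbon on the right-hand side.

The four numbers rest on the structures optimised in the gas phase; the level B3LYP-D3(BJ)/def2-SVP and electronic energy are common to the four reaction energies; for both members the reaction energy is taken between the reactant and the product, each at its lowest located minimum, right-hand side less left-hand side; reaction energies are ranked with their signs, the more negative being the lower, and not ranked at 1.0 kcal/mol or less apart.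

Taken in the gas phase, the reaction energy is -19.5 kcal/mol in the propanoyl member's case and -21.8 kcal/mol in the 3-furyl member's; the difference comes to 2.3 kcal/mol, and the lower value belongs to the 3-furyl member.

The propanoyl member has a reaction energy of -20.7 kcal/mol in a conductor-like polarizable continuum model of acetonitrile, the 3-furyl member one of -22.2 kcal/mol, so that the 3-furyl member lies 1.5 kcal/mol lower.

The difference, the 3-furyl member's reaction energy less the propanoyl member's, is itself a reaction energy: that of a formal exchange, the 3-furyl member's reaction run forwards and the propanoyl member's run backwards.

On going from the gas phase to the conductor-like model of acetonitrile the reaction energy of the propanoyl member shifts by -1.2 kcal/mol, the one of the 3-furyl member by -0.4 kcal/mol; the difference was -2.3 kcal/mol and becomes -1.5 kcal/mol: a change of 0.8 kcal/mol.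

From 132 reactions of this class 178 pairs were formed and counted: signs aside, the median is 1.3 kcal/mol for a reaction energy's shift and 0.3 kcal/mol for a difference's change, and 0.9 kcal/mol bounds the change in eight pairs out of ten; of 67 pairs with a lower member in the gas phase, that member is still the lower in the conductor-like model of acetonitrile in 47, the other one in 1, and the call is too close in 19; the pairs counted for the class include this pair.

For a pair of the class that was not counted, the difference in the gas phase is kept as the estimate in the conductor-like model of acetonitrile, with 0.9 kcal/mol either way covering eight cases out of ten; in 47 of the 67 ranked pairs the lower member stays the same; a difference changes by 0.3 kcal/mol in the median, a reaction energy on its own shifts by 1.3 kcal/mol: at least twice as much; agreement between the two settings is counted; the accuracy of the continuum model is a separate matter.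

For this pair the rule is off by 0.8 kcal/mol, a miss within the 0.9 kcal/mol that covers eight pairs in ten; in the gas phase as in the conductor-like model of acetonitrile, the lower reaction energy belongs to the 3-furyl member.

How often such an estimate holds was counted on some computed cases of the class; for further cases it may hold less often.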